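Reading the drawing before anything else: `Clc1cccc([N:2]=[N+:4]=[N-:9])c1.CN(C)[CH:3]=[CH2:1]>>CN(C)[C@@H:3]1[N:9]=[N:4][N:2](c2cccc(Cl)c2)[CH2:1]1`. N2 carries the meta-chlorophenyl ring, N9 is the terminal nitrogen of the azide chain, and N4 sits between them. On the other partner, C3 carries the dimethylamino group and C1 is a plain methylene end. The step drawn here, read from left to right, is a 1,3-dipolar cycloaddition of an azide to an alkene. Two bonds form, N2-C1 and N9-C3. N2-N4 drops to a single bond, and so does C1-C3. The product holds a five-membered ring.

What should the climb cost? The forecaster reasoned that the dimethylamino group would push electron density onto C1. It judged the pairing of the two partners to be a good match. The forecaster reasoned that bending the azide and pyramidalizing the alkene carbons would cost energy. It thought the enamine activation and the good match should bring the barrier down against a simple alkene. For the whole step the forecaster reasoned that two pi bonds become two sigma bonds. It expected a clearly exothermic result, held back somewhat by the weak nitrogen-nitrogen single bond left in the product.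

Convention for these notes: the level is ωB97M-V/def2-TZVP//B3LYP-D3(BJ)/def2-SVP in the gas phase, the energies are given in electronic energy and a barrier is counted from the separated molecules, unless something else is named. The reacting atoms form a ring of five at the saddle point. The calculation places that saddle point at a barrier of 22.5 kcal/mol above the separated molecules, in electronic energy at ωB97M-V/def2-TZVP//B3LYP-D3(BJ)/def2-SVP in the gas phase. The blind forecast of 14.0 kcal/mol for the barrier in electronic energy above the separated molecules at ωB97M-V/def2-TZVP//B3LYP-D3(BJ)/def2-SVP in the gas phase lies 8.5 kcal/mol under the calculated value.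

Now the other kinds of energy for that same saddle point. Zero-point energy comes in with a barrier of 23.4 kcal/mol above the separated molecules, in electronic energy with zero-point energy at ωB97M-V/def2-TZVP//B3LYP-D3(BJ)/def2-SVP in the gas phase. The enthalpy of activation is the enthalpy of the saddle point minus that of the separated molecules, so the electronic energy corrected for zero-point and thermal motion. Enthalpy gives a barrier of 23.0 kcal/mol above the separated molecules, in enthalpy at ωB97M-V/def2-TZVP//B3LYP-D3(BJ)/def2-SVP in the gas phase. Free energy then brings a barrier of 35.8 kcal/mol above the separated molecules, in free energy (harmonic, 1 atm) at ωB97M-V/def2-TZVP//B3LYP-D3(BJ)/def2-SVP in the gas phase. Handling the low modes differently gives a barrier of 37.0 kcal/mol above the separated molecules, in free energy (low modes after Grimme, 1 atm) at ωB97M-V/def2-TZVP//B3LYP-D3(BJ)/def2-SVP in the gas phase. The standard state is the remaining switch, and the harmonic case lands at a barrier of 33.9 kcal/mol above the separated molecules, in free energy (harmonic, 1 M) at ωB97M-V/def2-TZVP//B3LYP-D3(BJ)/def2-SVP in the gas phase. The low-mode case lands at a barrier of 35.1 kcal/mol above the separated molecules, in free energy (low modes after Grimme, 1 M) at ωB97M-V/def2-TZVP//B3LYP-D3(BJ)/def2-SVP in the gas phase.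

Where does the step lead? The path ends with a -23.8 kcal/mol reaction energy between the minima at the two ends of the path, in electronic energy at ωB97M-V/def2-TZVP//B3LYP-D3(BJ)/def2-SVP in the gas phase. I also note a -17.6 kcal/mol reaction energy between the minima at the two ends of the path, in electronic energy at B3LYP-D3(BJ)/def2-SVP in the gas phase. The separated molecules give a -28.7 kcal/mol reaction energy between the separate, relaxed molecules of the two sides, in electronic energy at ωB97M-V/def2-TZVP//B3LYP-D3(BJ)/def2-SVP in the gas phase. The blind forecast of -32.0 kcal/mol for the reaction energy in electronic energy between the separate, relaxed molecules of the two sides at ωB97M-V/def2-TZVP//B3LYP-D3(BJ)/def2-SVP in the gas phase lies 3.3 kcal/mol under the calculated value.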